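`C/[C:7](C(=O)C(F)(F)F)=[S+:9]\[O-:5].FC[C:4]#[CH:8]`

Let us begin with the ring of five reacting atoms in which the bonds change: C7, S9 and O5 from one molecule, C4 and C8 from the other. We write the step as drawn: `C/[C:7](C(=O)C(F)(F)F)=[S+:9]\[O-:5].FC[C:4]#[CH:8]>>C[C@:7]1(C(=O)C(F)(F)F)[S:9][O:5][CH:8]=[C:4]1CF`. As drawn, from left to right, this step is a 1,3-dipolar cycloaddition of a sulfine (a thiocarbonyl oxide) to an alkyne. This sulfine has two forms, and this step starts from the one with the larger group on carbon across from the oxygen; its barrier and reaction energy count from that form alone. To keep our names straight, partner A is `C/[C:7](=[S+:9]\[O-:5])C(=O)C(F)(F)F`, which bears O5, C7 and S9, and partner B is `[CH:8]#[C:4]CF`, which bears C4 and C8.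

Now we read the drawing. Two bonds form, C7-C4 and O5-C8. C7-S9 is drawn double on the left and single on the right, and C4-C8 is drawn triple on the left and double on the right. S9-O5 is drawn single on both sides, while the formal charges on S9 and O5 are gone in the product. What sits on these atoms? C7 carries a methyl group and a trifluoroacetyl group, C4 carries a fluoromethyl group, and C8 carries a hydrogen.

That leaves us with open questions. How long are the forming bonds at the saddle point? Does one partner hand electrons to the other, and which? What does it cost to bend each partner into shape? How high is the barrier, and where does the step end?

Let us look at the transition state. Its non-reacting carbonyl group on C7 is s-cis, with its oxygen on the same side of its bond to C7 as the double bond C7-S9. The optimised structure has C7-C4 at 2.28 Å and O5-C8 at 2.04 Å at the transition state. The path finishes with C7-C4 measuring 1.53 Å at the product end of the path and O5-C8 measuring 1.35 Å. To fix our terms, bond orders are Wiberg bond orders in the IAO basis and charges are IAO charges, at B3LYP-D3(BJ)/def2-SVP. The saddle point carries C7-C4 with a bond order of 0.31 at the transition state and O5-C8 with a bond order of 0.36. In the ring we also find C7-S9 with a bond order of 1.25, C4-C8 with a bond order of 2.43 and S9-O5 with a bond order of 1.17. How far has each new bond come? C7-C4 has covered 32% of the way to its product bond order, and O5-C8 has covered 33% of the way to its product bond order. At the transition state, O5-C8 and C7-C4 are about equally far along. Placing the whole structure on the path, this is an early transition state, and the path runs in one stage.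

Now the electrons. Between the partners, partner B has given up 0.06 e of charge at the transition state, and partner A has taken up 0.06 e of charge at the transition state. In the frontier orbitals, the gap from the HOMO of partner A to the LUMO of partner B at B3LYP-D3(BJ)/def2-SVP, 7.8 eV, is larger than the gap from the HOMO of partner B to the LUMO of partner A at B3LYP-D3(BJ)/def2-SVP, 3.9 eV.

Now for the energies: unless something else is named, barriers are counted from the complex of the two partners and given in electronic energy, in the gas phase, at ωB97M-V/def2-TZVP//B3LYP-D3(BJ)/def2-SVP. How high is the climb? The calculation arrives at a 28.7 kcal/mol barrier in electronic energy above the complex of the two partners at ωB97M-V/def2-TZVP//B3LYP-D3(BJ)/def2-SVP in the gas phase. And the cost of bending? The electronic distortion energy of partner A at B3LYP-D3(BJ)/def2-SVP in the gas phase, 15.9 kcal/mol, is larger than that of partner B, 10.2 kcal/mol. The contact itself brings an electronic interaction energy of -12.2 kcal/mol between the two distorted partners at the transition state at B3LYP-D3(BJ)/def2-SVP in the gas phase. Where does the step end? The path closes with a reaction energy of -42.8 kcal/mol in electronic energy between the minima at the two ends of the path at ωB97M-V/def2-TZVP//B3LYP-D3(BJ)/def2-SVP in the gas phase.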